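Let us put the two partners on the board and read the groups around the reacting atoms. One partner is `CC(=O)[N-:2][N+:1](C)=[CH2:5]`. Its reacting chain runs over three atoms: C5 is a terminal methylene carbon, double-bonded as drawn to N1; N1 carries the formal positive charge and a methyl group; N2 carries the formal negative charge and an acetyl group. The other partner is `N#CC[CH:7]=[CH2:9]`. C9 is its terminal methylene carbon, C7 is the inner alkene carbon, and C7 holds a methylene group that ends in a cyano group.

The product is `CC(=O)[N:2]1[N:1](C)[CH2:5][CH2:9][C@H:7]1CC#N`. We see a saturated five-membered ring with two neighbouring nitrogen atoms in it, and the formal charges are gone. Reading the labels across, C5-C9 forms and N2-C7 forms. C5-N1 drops to a single bond, and C9-C7 drops to a single bond. The cyanomethyl arm ends up on the ring carbon next to the acylated nitrogen, and C7 becomes a stereocentre. The calculation describes an endo transition state.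

What do we want to know? How is the path built? Where on it does the transition state lie? How high is the climb? And where do the two new bonds stand as we walk from one end to the other?

We fix our terms: by bond order is meant the Wiberg bond order in the IAO basis, by charge the IAO charge. And for the heights, energies are given in electronic energy at B3LYP-D3(BJ)/def2-SVP in the gas phase, unless something else is named, and a barrier is counted from the complex of the two partners.

On the build of the path, the path runs in one stage. Now we walk along it, and at each stop we look at two gaps: the one between the two methylene carbons, and the one between the acylated nitrogen and the inner alkene carbon. At our opening stop, 26% into the stretch of the path in which the bonds change, the electronic energy at B3LYP-D3(BJ)/def2-SVP in the gas phase stands at 7.5 kcal/mol above the complex of the two partners; C5-C9 is 2.48 Å long (bond order 0.15), N2-C7 is 2.47 Å long (0.13).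

The next thing to locate is the top. In the computed profile, the transition state comes at 45% of the stretch of the path in which the bonds change. As for its character, judged by how far the bond changes have come, the transition state is early. The height of that top comes out as a 10.6 kcal/mol barrier in electronic energy above the complex of the two partners at B3LYP-D3(BJ)/def2-SVP in the gas phase. A single-point energy on the same geometry yields a 15.1 kcal/mol barrier in electronic energy above the complex of the two partners at ωB97M-V/def2-TZVP//B3LYP-D3(BJ)/def2-SVP in the gas phase.

How does each new bond pace itself along the stretch? For the carbon-carbon contact, C5-C9 reaches half of its change at 51% of the stretch of the path in which the bonds change. For the nitrogen-carbon contact, N2-C7 reaches half of its change at 62% of that stretch.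

Now we step past the top and look once again at the same two gaps, and at where the energy stands relative to our zero. On the product side, 75% into the stretch of the path in which the bonds change, the electronic energy at B3LYP-D3(BJ)/def2-SVP in the gas phase stands at 5.5 kcal/mol below the complex of the two partners; C5-C9 is 1.67 Å long (bond order 0.88), N2-C7 is 2.01 Å long (0.63).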